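The forecaster reasoned from the drawn structures, the bonds that change, the level and the medium; it reasoned without any number of the calculation. The reaction is `C=C/C=C/[c:5]1o[cH:3][cH:7][cH:8]1.CCC[CH:2]=[O:9]>>C=C/C=C/[C@:5]12O[C@H:3]([CH:7]=[CH:8]1)[C@H:2](CCC)[O:9]2`. As drawn, from left to right, this step is a hetero-Diels-Alder reaction of a diene with a heterodienophile. Partner A is `C=C/C=C/[c:5]1[cH:8][cH:7][cH:3]o1`, which bears C3, C5, C7 and C8, and partner B is `CCC[CH:2]=[O:9]`, which bears C2 and O9.

In partner A, a five-membered ring holds one oxygen and the carbons C3, C7, C8 and C5 in that sequence, and C5 also carries the unsaturated four-carbon chain. In partner B, the carbon C2 carries a propyl group and a hydrogen, and the oxygen O9 is bonded to C2 alone. Two bonds form: C3-C2 and C5-O9. C2-O9 drops to a single bond and C7-C8 rises to a double bond, while C3-C7 and C8-C5 each drop to a single bond. The ring oxygen, the pair C7 and C8, and the pair C2 and O9 each link C3 to C5 in the product, so that molecule has three bridges between these two carbons. The chain on C5 and the propyl group on C2 take no part in the bond changes as drawn.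

The forecaster judged that partner A would be a poor diene, because its ring would have to sacrifice its stabilization. It reasoned that partner B would be a poor dienophile, because nothing would activate its carbonyl group. The forecaster reasoned that these two weaknesses and the entropy cost of bringing two molecules into one ordered ring would all push the free-energy barrier up. The forecaster expected C3 to attack the carbonyl carbon C2 as a nucleophile, and it reasoned that C3-C2 should be the shorter of the two new bonds at the transition state. The chain on C5 was thought to spread a positive charge building at C5, and the forecaster concluded that C5-O9 would stay long. The forecaster argued that the transition state would lie late, because the adduct would be only weakly bound. It reasoned that the new carbon-carbon bond would then be substantially formed.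

What follows is free energy (low modes after Grimme, 1 atm) at ωB97M-V/def2-TZVP on geometries from B3LYP-D3(BJ)/def2-SVP in the gas phase, with each barrier counted from the separated molecules, wherever nothing else is named. The energy of the whole step comes before its barrier. The calculation assigns the step a reaction energy of 23.8 kcal/mol in free energy (low modes after Grimme, 1 atm) between the separate, relaxed molecules of the two sides at ωB97M-V/def2-TZVP//B3LYP-D3(BJ)/def2-SVP in the gas phase.

The climb can be divided into the distortion of each partner and the interaction between the distorted pair. The 32.7 kcal/mol of electronic energy to distort partner A, the 25.6 kcal/mol of electronic energy to distort partner B and the electronic interaction energy of -32.3 kcal/mol between them add up to the barrier of 26.0 kcal/mol in electronic energy above the separated molecules at B3LYP-D3(BJ)/def2-SVP in the gas phase. The electronic distortion energy of partner A at B3LYP-D3(BJ)/def2-SVP in the gas phase, 32.7 kcal/mol, is larger than that of partner B, 25.6 kcal/mol. The barrier, counted from the separated molecules, moves by 0.0 kcal/mol on the way from the gas phase into the SMD (solvation model based on density) continuum model of acetonitrile, at B3LYP-D3(BJ)/def2-SVP, in electronic energy: the two values count as about the same. The barrier, counted from the separated molecules, moves by 0.5 kcal/mol on the way from the gas phase into the SMD (solvation model based on density) continuum model of toluene, at B3LYP-D3(BJ)/def2-SVP, in electronic energy: the two values count as about the same.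

The free-energy barrier comes next, at five levels of theory side by side. Keeping the structures of the saddle point and of the minima on both sides as B3LYP-D3(BJ)/def2-SVP gave them, the barrier in free energy (low modes after Grimme, 1 atm) above the separated molecules in the gas phase is 41.9 kcal/mol at B3LYP-D3(BJ)/def2-SVP, 41.6 kcal/mol at M06-2X/6-31G(d), 45.2 kcal/mol at M06-2X/def2-TZVP, 43.7 kcal/mol at ωB97X-D/6-311+G(d,p) and 42.4 kcal/mol at ωB97M-V/def2-TZVP. The blind forecast of 33.0 kcal/mol for the barrier in free energy (low modes after Grimme, 1 atm) above the separated molecules at ωB97M-V/def2-TZVP//B3LYP-D3(BJ)/def2-SVP in the gas phase lies 9.4 kcal/mol under the calculated value.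

The frontier orbitals of the separate partners are the next thing to read. Partner A has the HOMO of partner A at -5.5 eV at B3LYP-D3(BJ)/def2-SVP and the LUMO of partner A at -1.5 eV at B3LYP-D3(BJ)/def2-SVP. Partner B has the HOMO of partner B at -6.9 eV at B3LYP-D3(BJ)/def2-SVP and the LUMO of partner B at -0.7 eV at B3LYP-D3(BJ)/def2-SVP. The gap from the HOMO of partner B to the LUMO of partner A at B3LYP-D3(BJ)/def2-SVP, 5.5 eV, is larger than the gap from the HOMO of partner A to the LUMO of partner B at B3LYP-D3(BJ)/def2-SVP, 4.8 eV.

The geometry comes after the energies. In the calculation the transition state is endo, and its reacting atoms form a ring of six atoms. The optimised structure places C3-C2 at 1.75 Å at the transition state. The forecast of 2.05 Å for C3-C2 is 0.30 Å longer than the calculated value. At the oxygen end of the ring closure, the same structure has C5-O9 at 2.05 Å. The forecast of 2.40 Å for C5-O9 is 0.35 Å longer than the calculated value. For comparison, the path ends with C3-C2 at 1.57 Å at the product end of the path and C5-O9 at 1.46 Å.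

Bond orders are Wiberg bond orders in the IAO basis and charges are IAO charges, at B3LYP-D3(BJ)/def2-SVP. The two forming bonds stand at a C3-C2 bond order of 0.69 at the transition state and a C5-O9 bond order of 0.33. Among the ring bonds of partner A there are a C7-C8 bond order of 1.67, a C3-C7 bond order of 1.14 and a C8-C5 bond order of 1.17. The carbonyl group of partner B comes with a C2-O9 bond order of 1.27. Relative to the two ends of the path, C3-C2 has made 73% of its change in bond order, and C5-O9 has made 38% of its change in bond order. The two forming bonds have made 56% of their change in bond order on average. Along the path the bonds change in one stage, and along the path C3-C2 changes before C5-O9.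

What remains is the position of the transition state on the path. The blind forecast that the transition state would be late does not hold: this is a central transition state.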